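I start with what is drawn. The nitrone is `C/[CH:2]=[N+:6](/C)[O-:8]`. C2 carries a methyl group and a hydrogen, N6 carries a methyl group, and O8 hangs on N6. The first alkyne is `COC(=O)CC[C:9]#[CH:1]`. C1 is the terminal carbon with its hydrogen. C9 carries a methylene, and that methylene carries the (methoxycarbonyl)methyl group. The second alkyne is `CC(=O)N(C)C[C:9]#[CH:1]`. Again C1 is terminal and C9 carries a methylene. Here the methylene carries the acetyl(methyl)amino group. The nitrone is the same in both. The one change sits on no reacting atom, but on the methylene next to C9.

Now the whole step for the first member: `C/[CH:2]=[N+:6](/C)[O-:8].COC(=O)CC[C:9]#[CH:1]>>COC(=O)CC[C:9]1=[CH:1][C@H:2](C)[N:6](C)[O:8]1`. C2-C1 forms. O8-C9 forms. The product ring has five atoms: C1, C2, N6, O8 and C9. The second member does the same with its own chain.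

What should such a change do? The forecaster reasoned that neither group could reshape the alkyne by conjugation. It reasoned that inductive withdrawal through the saturated link would be all that remained. The forecaster thought the amide nitrogen would pull slightly harder on the alkyne from one carbon closer to C9. That pull should make the alkyne a little more receptive to the nitrone oxygen, and the intervening methylene should damp it. The forecaster concluded that the two barriers would be effectively the same, with a small gap favouring the amide.

On to the energies: here the level is ωB97M-V/def2-TZVP//B3LYP-D3(BJ)/def2-SVP in the gas phase, energies are told in electronic energy and a barrier is measured from the separated molecules, save where something else is named. The blind forecast that the two barriers would come out about the same does not hold: the barrier in electronic energy above the separated molecules at ωB97M-V/def2-TZVP//B3LYP-D3(BJ)/def2-SVP in the gas phase for the (methoxycarbonyl)methyl member, 12.5 kcal/mol, is higher than that for the acetyl(methyl)amino member, 11.4 kcal/mol. On the size of the gap, the blind forecast of 0.5 kcal/mol for the gap between the two barriers in electronic energy above the separated molecules at ωB97M-V/def2-TZVP//B3LYP-D3(BJ)/def2-SVP in the gas phase came out 0.6 kcal/mol too small. Stated from one member to the other, the barrier in electronic energy above the separated molecules at ωB97M-V/def2-TZVP//B3LYP-D3(BJ)/def2-SVP in the gas phase of the acetyl(methyl)amino member lies 1.1 kcal/mol below that of the (methoxycarbonyl)methyl member.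

Next I go to the transition state of each member. By bond order is meant the Wiberg bond order in the IAO basis, by charge the IAO charge, at B3LYP-D3(BJ)/def2-SVP. I ask of C2-C1 and O8-C9 how far each has come, and what charge sits on C2, O8, C1 and C9. The two members are about the same in the mean share of their change in bond order that the two forming bonds have made, the charge on C2, the charge on O8, the charge on C1, the charge on C9 and the synchronicity, all at the transition state. I commit to that and move on. The transition state is early in both members.

Where does the step end? The reaction energy in electronic energy between the separate, relaxed molecules of the two sides at ωB97M-V/def2-TZVP//B3LYP-D3(BJ)/def2-SVP in the gas phase for the (methoxycarbonyl)methyl member, -50.7 kcal/mol, is higher than that for the acetyl(methyl)amino member, -52.1 kcal/mol.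

Last, a second pair of barriers: the barrier in electronic energy above the separated molecules at B3LYP-D3(BJ)/def2-SVP in the gas phase for the (methoxycarbonyl)methyl member, 5.7 kcal/mol, and that for the acetyl(methyl)amino member, 6.3 kcal/mol, are about the same.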